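Which groups sit on or next to the reacting atoms of `c1coc([C:7](/[CH:1]=[CH:9]\[CH:8]=[CH2:4])=[CH2:2])n1>>c1coc([C:7]2=[CH:1][CH:9]=[CH:8][CH2:4][CH2:2]2)n1`? C7 carries an oxazole ring, bonded through the ring carbon that lies between its oxygen and its nitrogen. That five-membered ring is the one substituent on the chain, and every other position holds hydrogen.

The step drawn here, read from left to right, is a 6 pi electrocyclic ring closure.

What is the reactant? It is an open chain of six carbons, running C2, C7, C1, C9, C8, C4, with three double bonds: C7-C2, C9-C1 and C4-C8. The single bonds C1-C7 and C8-C9 link them. C2 and C4 are the two methylene ends, each with two hydrogens. C1, C9 and C8 each bear one hydrogen, and C7 bears none. The C9-C1 double bond is drawn cis, with C7 and C8 on the same side of it.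

Which atoms become bonded? The two chain ends do: C4-C2 is the one bond that forms, and no bond breaks.

What becomes of the other bonds along the chain? C4-C8, C9-C1 and C7-C2 each drop to a single bond. C1-C7 and C8-C9 each rise to a double bond. The bonds of the oxazole ring are not among those that change.

What is new in the product? The new C4-C2 bond closes a six-membered carbon ring, a cyclohexadiene. C2 and C4 are now neighbouring methylene groups of that ring, and C7, a ring carbon, bears the oxazole ring.

On geometries from B3LYP-D3(BJ)/def2-SVP throughout: electronic energies in the gas phase, with barriers from the reactant at its lowest located minimum. This step's barrier is 23.2 kcal/mol at B3LYP-D3(BJ)/def2-SVP and 24.1 kcal/mol at B3LYP-D3(BJ)/def2-TZVP: it moves by +0.9 kcal/mol. In its class, 171 steps computed alike, the same change comes to +0.6 kcal/mol in the median and to between +0.1 kcal/mol and +1.0 kcal/mol in eight of ten: this step lies inside that span. The barrier at B3LYP-D3(BJ)/def2-SVP with the class's median added came within 0.5 kcal/mol of the barrier at B3LYP-D3(BJ)/def2-TZVP in eight of ten or more of these steps: allow for as much on a next step of the class. Tried on this step: 23.8 kcal/mol expected, 24.1 kcal/mol found at B3LYP-D3(BJ)/def2-TZVP: off by 0.3 kcal/mol, inside the allowance.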